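What has to be made and broken to get across `[N-:8]=[N+:2]=[O:1].c1ccc([C:9]#[CH:3])nc1>>c1ccc(-[c:9]2[n:8][n:2][o:1][cH:3]2)nc1`?

Two bonds have to be made, O1-C3 and N8-C9, and no pair of atoms bonded on the left side comes apart entirely on the right. The step drawn here, read from left to right, is a 1,3-dipolar cycloaddition of nitrous oxide to an alkyne. On the left stand two molecules. Nitrous oxide is an open chain of three atoms with N2 in the middle, double-bonded to O1 on one side and to N8 on the other; as drawn, N2 carries a positive formal charge and N8 a negative one. The other molecule is a pyridine ring bearing an alkyne on the ring carbon next to the ring nitrogen. C9 is the alkyne carbon attached to that ring carbon, and C3 is the alkyne end, carrying one hydrogen. On the right stands a single molecule with no formal charges: a five-membered ring running O1, N2, N8, C9, C3 and closing back on O1, with the pyridine ring on C9. O1-C3 ties the oxygen end of the chain to the hydrogen-bearing carbon, and N8-C9 ties the nitrogen end to the carbon with the pyridine ring. O1-N2 drops to a single bond. C3-C9 is a triple bond in the alkyne and a ring bond in the product.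

All energies are electronic energies in the gas phase; the two levels differ in how the energy is computed, not in the structures: the geometries are those of B3LYP-D3(BJ)/def2-SVP; reaction energies are differences between the separate, relaxed molecules of the two sides. The reaction energy of this step is -49.2 kcal/mol at B3LYP-D3(BJ)/def2-SVP, -43.1 kcal/mol at B3LYP-D3(BJ)/def2-TZVP: the reaction energy shifts by +6.1 kcal/mol. Within the class, over 119 counted steps, the median shift is +5.8 kcal/mol and eight of ten fall between +5.3 kcal/mol and +6.3 kcal/mol; this step is among those counted and lies inside that span. For a further step in this class, add 5.8 kcal/mol to the value at B3LYP-D3(BJ)/def2-SVP, and the result estimates that step's reaction energy at B3LYP-D3(BJ)/def2-TZVP, allowing 0.5 kcal/mol (how far that span reaches from its median); such a margin covers the move from one level to the other and says nothing of the error left at the second. On this step: -49.2 kcal/mol plus 5.8 kcal/mol gives -43.4 kcal/mol, against -43.1 kcal/mol at B3LYP-D3(BJ)/def2-TZVP, 0.3 kcal/mol away, inside the margin; if the 5.8 kcal/mol is left out, the gap comes to 6.1 kcal/mol.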